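Both sides of this step keep the thiophene ring, the nitrogen ring fused to benzene that carries it, the stereocentre joining those two, and the chelate on ruthenium. Here is the step, a ketone meeting a ruthenium hydride: `c1csc([C@H]2C[C:2](=[O:5])c3ccccc3N2)c1.[RuH:6]<-1<-2<-3<-4<-5<-6([N](S(C)(=O)=O)CC[NH2:4]6)<-[cH]6[cH]1[cH]5[cH]2[cH]4[cH]36>>c1csc([C@H]2C[C@@H:2]([OH:5])c3ccccc3N2)c1.[Ru:6]<-1<-2<-3<-4<-56([N](CC[NH:4]6)S(=O)(=O)C)<-[cH]6[cH]5[cH]4[cH]3[cH]2[cH]16`. In the starting complex Ru6 carries benzene and a mesylated ethylenediamine. The origin of the energies and coordinates is OrbMol v2 (a neural network potential). Now the drawing itself. On the starting side the ketone carbon C2 sits in the nitrogen ring, attached to the fused benzene and to a ring methylene, and it carries O5. Ru6 carries the hydride H6, and the amine nitrogen N4, attached to Ru6, carries H4 along with a second hydrogen that stays put. On the product side C2 is a new stereocentre with the former H6 and a hydroxyl, O5-H4, and Ru6 has lost its hydride while keeping both nitrogens of the chelate. What happens here is a transfer of two hydrogens, one from ruthenium and one from nitrogen, to a carbonyl group. By the drawing, C2-H6 and O5-H4 form, and Ru6-H6 and N4-H4 break.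

The drawing leaves a few things open. Do the partners stay together as they react? Which arrangement of the ketone against the metal was taken? How far has each hydrogen travelled at the top, and does one go well ahead of the other? Is there a stop along the way?

Take the ends first. At the start and at the end the two drawn molecules make up a single complex. The aromatic ring on C2 points away from the ring ligand of Ru6, and the opposite arrangement was not computed. Bond lengths at the start and the end are left out, as too few were checked.

Now the middle of the path, starting with the hydride. At the top C2-H6 reads 1.24 Å, and Ru6-H6 is 1.95 Å at the top. Then the proton. O5-H4 reads 1.31 Å at the top, and N4-H4 reads 1.19 Å at the top. Next, the frame around them. O5-C2 is 1.33 Å at the top, and at the top Ru6-N4 is 2.08 Å. The transfer angles complete the picture. The angle Ru6-H6-C2 measures 146° at the top, and the angle N4-H4-O5 measures 167° at the top. At the saddle point the hydride lies nearer to carbon than to the metal but still bridges both, and the proton is on the move. The path runs through to the alcohol, and it is less sure that no ion pair, with the hydride alone moved, lies on the way behind a saddle point of its own.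

On to the energies. OrbMol v2 imitates ωB97M-V/def2-TZVPD; a small network taught at that level on like steps corrected its electronic energies. Zero-point energy is left out of the electronic energies, while a hydrogen moves in this step. Barriers count from the first minimum, as gas-phase electronic energy. The forward direction needs a climb of 23.2 kcal/mol to the saddle point. Only one starting arrangement and conformer of the partners was followed. The second minimum sits 11.8 kcal/mol above the first. Just this one step of the cycle was calculated.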